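The question: how high is the barrier of the step `C[S-:4].C[S:5](=O)(=O)[N:6]1C[CH2:1]1>>C[S:4][CH2:1]C[N-:6][S:5](C)(=O)=O`, and what does that number depend on?

The three-membered ring of `C[S:5](=O)(=O)[N:6]1C[CH2:1]1` holds one nitrogen and two methylene carbons. C1 is one of these methylene carbons, and N6 bears the sulfonyl sulfur S5, which carries two oxygens and a methyl group. In `C[S-:4]` a methyl group sits on S4, and S4 carries the negative charge. As drawn, S4-C1 forms and C1-N6 breaks, so the ring opens and the open chain `C[S:4][CH2:1]C[N-:6][S:5](C)(=O)=O` carries its negative charge on N6. As drawn, from left to right, this step is a ring opening of an aziridine by an anionic nucleophile.

From the structures one would expect a strong, polarizable thiolate to reach an unsubstituted methylene carbon with ease. The forecaster reasoned that the sulfonyl group would make N6 a competent leaving group. It expected part of the energy of the ring to be released on the way to the saddle point. It also reasoned that the continuum would stabilize the compact thiolate more than the delocalized saddle point, which would add to the climb. For the overall step, opening the ring should release a large amount of energy. The forecaster thought that a delocalized sulfonamide anion would be a better place for the charge than a localized thiolate. It assumed that the continuum would offset part of this gain by favouring the small thiolate over the diffuse product anion. The forecaster concluded that the step would be clearly exothermic.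

For the numbers that answer the question, energies are given in electronic energy at ωB97M-V/def2-TZVP//B3LYP-D3(BJ)/ma-def2-SVP (with p functions on hydrogen) in a conductor-like polarizable continuum model of methanol, unless something else is named, and a barrier is counted from the separated molecules; the geometries were optimised in that medium too. The saddle point stands at a barrier of 12.1 kcal/mol in electronic energy above the separated molecules at ωB97M-V/def2-TZVP//B3LYP-D3(BJ)/ma-def2-SVP (with p functions on hydrogen) in a conductor-like polarizable continuum model of methanol. Concerning the height of this saddle point, the blind forecast of 12.0 kcal/mol for the barrier in electronic energy above the separated molecules at ωB97M-V/def2-TZVP//B3LYP-D3(BJ)/ma-def2-SVP (with p functions on hydrogen) in a conductor-like polarizable continuum model of methanol came out 0.1 kcal/mol too low, which counts as a hit.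

That number is a bare electronic energy, and other kinds of energy can be quoted for the same structure. Zero-point energy is the vibrational energy that a molecule keeps even in its lowest vibrational state. With this term included, the calculation has a barrier of 11.9 kcal/mol in electronic energy with zero-point energy above the separated molecules at ωB97M-V/def2-TZVP//B3LYP-D3(BJ)/ma-def2-SVP (with p functions on hydrogen) in a conductor-like polarizable continuum model of methanol. Enthalpy comes next, with a barrier of 12.1 kcal/mol in enthalpy above the separated molecules at ωB97M-V/def2-TZVP//B3LYP-D3(BJ)/ma-def2-SVP (with p functions on hydrogen) in a conductor-like polarizable continuum model of methanol. The step to free energy brings a barrier of 21.0 kcal/mol in free energy (harmonic, 1 atm) above the separated molecules at ωB97M-V/def2-TZVP//B3LYP-D3(BJ)/ma-def2-SVP (with p functions on hydrogen) in a conductor-like polarizable continuum model of methanol. The treatment of the low modes then leads to a barrier of 22.2 kcal/mol in free energy (low modes after Grimme, 1 atm) above the separated molecules at ωB97M-V/def2-TZVP//B3LYP-D3(BJ)/ma-def2-SVP (with p functions on hydrogen) in a conductor-like polarizable continuum model of methanol. The standard state comes last, and the harmonic treatment there yields a barrier of 19.1 kcal/mol in free energy (harmonic, 1 M) above the separated molecules at ωB97M-V/def2-TZVP//B3LYP-D3(BJ)/ma-def2-SVP (with p functions on hydrogen) in a conductor-like polarizable continuum model of methanol. Its counterpart with the low modes treated after Grimme is a barrier of 20.3 kcal/mol in free energy (low modes after Grimme, 1 M) above the separated molecules at ωB97M-V/def2-TZVP//B3LYP-D3(BJ)/ma-def2-SVP (with p functions on hydrogen) in a conductor-like polarizable continuum model of methanol.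

So far every barrier has been counted from the separated molecules. The other starting point is the complex of the two partners. From there the calculation has a barrier of 14.5 kcal/mol in electronic energy above the complex of the two partners at ωB97M-V/def2-TZVP//B3LYP-D3(BJ)/ma-def2-SVP (with p functions on hydrogen) in a conductor-like polarizable continuum model of methanol. Free energy on this same zero appears as a barrier of 16.0 kcal/mol in free energy (harmonic, 1 M) above the complex of the two partners at ωB97M-V/def2-TZVP//B3LYP-D3(BJ)/ma-def2-SVP (with p functions on hydrogen) in a conductor-like polarizable continuum model of methanol.

The step ends in a reaction energy in electronic energy between the minima at the two ends of the path at ωB97M-V/def2-TZVP//B3LYP-D3(BJ)/ma-def2-SVP (with p functions on hydrogen) in a conductor-like polarizable continuum model of methanol that comes to -29.5 kcal/mol. Alongside it stands a reaction energy in electronic energy between the minima at the two ends of the path at B3LYP-D3(BJ)/ma-def2-SVP (with p functions on hydrogen) in a conductor-like polarizable continuum model of methanol that comes to -27.4 kcal/mol. The calculation also arrives at a reaction energy in electronic energy between the separate, relaxed molecules of the two sides at ωB97M-V/def2-TZVP//B3LYP-D3(BJ)/ma-def2-SVP (with p functions on hydrogen) in a conductor-like polarizable continuum model of methanol that comes to -32.0 kcal/mol. The blind forecast of -22.0 kcal/mol for the reaction energy in electronic energy between the separate, relaxed molecules of the two sides at ωB97M-V/def2-TZVP//B3LYP-D3(BJ)/ma-def2-SVP (with p functions on hydrogen) in a conductor-like polarizable continuum model of methanol came out 10.0 kcal/mol too high.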